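`c1cc(N2[CH2:6][CH:3]=[CH:9][CH2:1]2)ccn1`

Note to self, read the reactant off the drawing: a five-membered ring of four carbons and one nitrogen, and that nitrogen carries a pyridine ring, attached through the pyridine carbon opposite the pyridine's own nitrogen. The two ring carbons bonded to the five-ring nitrogen, C6 and C1, are methylene carbons with two hydrogens each. C3 and C9 lie between them, each with one hydrogen, joined by the one double bond of the five-membered ring. Nothing but hydrogen sits on these four ring carbons, so the pyridine ring on the nitrogen is the one substituent, and the nitrogen stands directly between the two methylene carbons.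

The step as drawn: `c1cc(N2[CH2:6][CH:3]=[CH:9][CH2:1]2)ccn1>>c1cc(-n2[cH:6][cH:3][cH:9][cH:1]2)ccn1.[H][H]`. As drawn, from left to right, this step is a loss of dihydrogen from a five-membered ring (a 1,4-elimination across the ring).

Now the bonds, atom by atom. H6 sits on C6 and H1 sits on C1, one hydrogen from each methylene carbon. C6-H6 breaks and C1-H1 breaks, so two bonds are lost. H6-H1 forms, the one new bond in the step, and this pair is the small product, dihydrogen, a separate molecule. Neither of these hydrogens ends up on the nitrogen, on C3 or on C9. Within the ring, C6-C3 rises to a double bond, C9-C1 rises to a double bond, and C3-C9 drops to a single bond. The new ring has two double bonds, and C6 and C1 now bear one hydrogen each. The nitrogen stays bonded to C6, to C1 and to the pyridine ring, and no atom of the pyridine ring carries a label.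

Counted from the reactant at its lowest located minimum: electronic energies, gas phase, geometries from B3LYP-D3(BJ)/def2-SVP throughout. The barrier of this step: 56.4 kcal/mol at B3LYP-D3(BJ)/def2-SVP; 56.5 kcal/mol at B3LYP-D3(BJ)/def2-TZVP; the move, +0.1 kcal/mol. The 149 steps of its class computed alike show +0.9 kcal/mol in the median for that change, eight of ten between +0.3 kcal/mol and +1.7 kcal/mol: this step lies under the lower end of that span. A next step of this class computed alike: its barrier at B3LYP-D3(BJ)/def2-SVP plus the class's median, give or take 0.8 kcal/mol, is what to expect at B3LYP-D3(BJ)/def2-TZVP: it held in eight of ten or more of these steps. Held against this step: the sum, 57.3 kcal/mol, lies 0.8 kcal/mol from the barrier at B3LYP-D3(BJ)/def2-TZVP, 56.5 kcal/mol: inside the allowance.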